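Look at the groups drawn around the reacting atoms in `c1cc(C(F)(F)F)ccc1[C@H]1N(CCC([C@@H]1[CH2:3])(F)F)[C@@H](CCC(F)(F)F)CCC(C)(C)C.N#C[CH:5]=[CH2:6]>>[CH2:6]([CH2:3][C@H]1C(F)(CCN([C@H](CCC(C)(C)C)CCC(F)(F)F)[C@@H]1c1ccc(C(F)(F)F)cc1)F)[CH:5]C#N`. C3 is a radical methylene carbon on a ring carbon of the substrate. That ring carbon has a difluoromethylene carbon on one side and the carbon bearing the aryl group on the other, and the aryl ring carries a trifluoromethyl group. In the acrylonitrile, C6 is the bare methylene end of the alkene and C5 carries the cyano group. C3-C6 forms, C6-C5 turns into a single bond, and the unpaired electron sits on C5 in the product.

As drawn, the step is an attack of a carbon radical on an alkene that carries an acceptor group.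

The forecaster reasoned that trading a pi bond for a sigma bond would release energy and give an early transition state. The forecaster expected polar help from a fairly nucleophilic alkyl radical and an electron-poor alkene. It reasoned that the difluoromethylene and trifluoromethyl groups would weaken that help slightly. The branched ring carbon next to C3 should add some cost. The forecaster also argued that the partners in contact should lose some attraction at the transition state, which would add to the barrier. The forecaster judged that these effects were too mild to move the C3-C6 length far from the usual value for such additions.

Now the geometry. The alkene bond of the acrylonitrile appears as C6-C5 measuring 1.33 Å at the start of the path. The optimised transition state has C3-C6 of length 2.31 Å in the transition state, along with a C6-C5 length of 1.35 Å in the transition state. The guess of 2.29 Å for C3-C6 is 0.02 Å shorter than the calculated value. Next comes C3-C6 measuring 1.54 Å at the end of the path, with a C6-C5 length of 1.49 Å at the end of the path.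

Then the energy. The zero is the complex of the two partners, with gas-phase electronic energy. OrbMol v2 (a neural network potential) gave both energies and geometries. This step has a barrier that comes to 5.3 kcal/mol. The blind guess of 7.0 kcal/mol for the barrier lies 1.7 kcal/mol over the calculated value. For the step as a whole, the computation shows a reaction energy that comes to -30.4 kcal/mol from start to end of the path. The barrier is counted from one arrangement and conformer of the partners, and a lower one may exist. The potential stands in for ωB97M-V in def2-TZVPD.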